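Which bonds have to be made and broken in `FC(F)/[N:6]=[CH:2]/[CH:1]=[N+:7]=[N-:4]>>FC(F)[n:6]1[n:4][n:7][cH:1][cH:2]1`? The step drawn here, read from left to right, is a ring closure of an alpha-diazoimine to a 1,2,3-triazole. One bond has to be made, N6-N4, and no pair of atoms comes apart. The reactant is an open chain of five atoms between its two reacting ends: the imine nitrogen N6 carries the difluoromethyl group and is doubly bonded to C2, C2 bears one hydrogen and is singly bonded to C1, and C1 bears one hydrogen and the diazo unit, with N7 as its formally positive central nitrogen and N4 as its formally negative terminal nitrogen. The new N6-N4 bond closes a five-membered ring of N6, C2, C1, N7 and N4. In that ring N6-C2 and C1-N7 drop to single bonds and C2-C1 gains double-bond character. N6 now bears three single bonds, to C2, N4 and the difluoromethyl carbon, and no atom carries a formal charge. Barriers from the reactant at its lowest located minimum, in electronic energy, in the gas phase, on geometries optimised at B3LYP-D3(BJ)/def2-SVP. Between B3LYP/def2-SVP and B3LYP-D3(BJ)/def2-SVP this step's barrier moves by -0.8 kcal/mol: from 10.3 kcal/mol to 9.5 kcal/mol. Of its class 92 steps are computed alike: for them that move has a median of -0.7 kcal/mol, and eight of ten lie between -1.1 kcal/mol and 0.0 kcal/mol: this step lies inside that span. For a next step computed alike, put the B3LYP-D3(BJ)/def2-SVP barrier at the B3LYP/def2-SVP barrier plus the class's median, allowance 0.7 kcal/mol: eight of ten or more of the steps counted came within the allowance. Taken as it is, this step's barrier at B3LYP/def2-SVP misses the one at B3LYP-D3(BJ)/def2-SVP by 0.8 kcal/mol; after the median is added the sum, 9.6 kcal/mol, stands 0.1 kcal/mol away, within the allowance. The 92 steps counted include this step.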